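In `C[O:1][C:3][CH2:7]c1cccc(F)c1>>C[O:1]/[CH:3]=[CH:7]/c1cccc(F)c1`, the bond H7-C3 has to be made and the bond H7-C7 has to be broken. The step drawn here, read from left to right, is a 1,2-shift of hydrogen in a singlet carbene. The molecule on the left, `C[O:1][C:3][CH2:7]c1cccc(F)c1`, is a neutral carbene with no formal charge on any atom. Its carbene centre is C3, drawn with two bonds and with no hydrogen, and the methoxy group stands on it through O1. The neighbouring carbon C7 is a methylene carbon, and H7 is one of its two hydrogens. C7 also bears the aryl group, a benzene ring with a fluorine atom meta to the point of attachment. The molecule on the right, `C[O:1]/[CH:3]=[CH:7]/c1cccc(F)c1`, is an enol ether, neutral as well and an isomer of the carbene. On this product side C3 carries the former H7 as its one hydrogen and has three bonded neighbours, while C7 is left with one hydrogen of its original two. C7-C3, a single bond on the left, rises to a double bond on the right. Across that double bond the drawing places the methoxy group and the aryl group trans to each other. Each side of the arrow holds exactly one molecule. The class is one in which one molecule becomes another; the level is B3LYP-D3(BJ)/def2-SVP in the gas phase, for geometries and harmonic frequencies too; each reaction energy is the difference between the reactant and the product, each at its lowest located minimum: what the product side has, less what the reactant side has; free energies are for ideal gases at 298.15 K, each species at 1 atm. This step's reaction energy: -55.5 kcal/mol in electronic energy, -52.2 kcal/mol in free energy; the correction is +3.3 kcal/mol. By itself the entropy term is +1.5 kcal/mol: no molecule is gained or lost, so little free motion is traded for vibration or back; the remaining +1.8 kcal/mol of the correction comes from zero-point energy and thermal enthalpy. Over all 14,077 computed steps in which one molecule becomes another, whatever their class, none larger than 26 non-hydrogen atoms, the middle one of the corrections is 0.0 kcal/mol; four in five stay between -1.7 kcal/mol and +2.8 kcal/mol; for a step whose class is not counted, that gives: the electronic reaction energy as it stands, margin 2.8 kcal/mol. In this class by itself 117 steps are counted: a median correction of +1.7 kcal/mol, with four in five from +0.3 kcal/mol to +2.8 kcal/mol; the step told here stands over that range. For a further step of the class: add 1.7 kcal/mol to its electronic reaction energy to obtain the one in free energy; margin 1.4 kcal/mol (how far that range reaches from its median); both margins are on the correction between the two kinds of energy, neither on the level's own error. On this step the coarser rule adds nothing: -55.5 kcal/mol against -52.2 kcal/mol computed, 3.3 kcal/mol apart, outside the coarser rule's margin of 2.8 kcal/mol. With the class's median instead, -55.5 kcal/mol plus 1.7 kcal/mol makes -53.8 kcal/mol, 1.6 kcal/mol away from the computed -52.2 kcal/mol, outside the class's margin of 1.4 kcal/mol; of the two the class's rule lands nearer.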